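`c1c(C)c([c:8]c(c1)-n1c(cccn1)=O)N(C[CH:3]=[CH2:5])C(C1[C@H](c2ccc(F)cc2)CC(=O)N(C)C=1)=O`

The bond to be made is C3-C8, and C5-C3 becomes single: `c1c(C)c([c:8]c(c1)-n1c(cccn1)=O)N(C[CH:3]=[CH2:5])C(C1[C@H](c2ccc(F)cc2)CC(=O)N(C)C=1)=O>>C1C(N(C)C=C([C@@H]1c1ccc(cc1)F)C(N1c2c(ccc([c:8]2[C@H:3]([CH2:5])C1)-n1ncccc1=O)C)=O)=O`. As drawn, the step is a five-membered ring closure by an aryl radical onto an allyl group. On the left, C8 is the radical carbon of the benzene ring and carries no hydrogen. One ring neighbour of C8 bears a six-membered ring with two adjacent nitrogens and a carbonyl group, attached through one of those nitrogens. The other ring neighbour bears the amide nitrogen, and the next ring carbon carries a methyl group. The amide nitrogen holds the allyl group and an acyl group. In the allyl group, C3 is the inner alkene carbon and C5 the terminal one. On the right, C5 is the radical centre, a methylene end attached to C3. The drawn product holds a new five-membered ring, made of two benzene ring carbons, the amide nitrogen and two carbons of the former allyl group. How close are C3 and C8 at the saddle, and what length does the alkene bond have there? The reactant has C5-C3 at 1.32 Å at the start of the path. The transition state shows C3-C8 measuring 2.39 Å in the transition state and C5-C3 measuring 1.34 Å at the saddle. The product has C3-C8 at 1.51 Å at the product end and C5-C3 measuring 1.48 Å in the path's last minimum. How high does the barrier lie, and where does the step finish? For these energies, gas-phase free energy (298 K, 1 atm, low modes after Grimme) is meant, measured from the reactant-side minimum. Both geometries and energies stem from OrbMol v2, a neural network potential. The calculation yields a barrier of 2.5 kcal/mol for this closure. The balance of the step is a reaction energy of -36.1 kcal/mol between the two end minima. A single initial conformer underlies the barrier. The potential was trained to match ωB97M-V in def2-TZVPD.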